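Take the step as drawn, `Cl[C:1]#[N+:6][N-:2]c1ccccc1.C1C[C:5](=[O:3])C1>>Cl[C:1]1=[N:6][N:2](c2ccccc2)[C:5]2(CCC2)[O:3]1`, and name its bonds to be made and broken: C1-O3 and N2-C5 form, and no bond breaks.

As drawn, from left to right, this step is a 1,3-dipolar cycloaddition of a nitrile imine to a carbonyl group.

What are the two molecules? The one on the left, `Cl[C:1]#[N+:6][N-:2]c1ccccc1`, is a chain of three atoms, C1, N6 and N2, drawn with a triple bond between C1 and N6 and a single bond between N6 and N2. N6 carries the formal positive charge and N2 the formal negative charge. What sits at the ends of that chain? C1 bears a chlorine atom, and N2 bears a phenyl group. The partner, `[O:3]=[C:5]1CCC1`, is cyclobutanone: a ring of four carbon atoms with C5 as one of its members, and O3 joined to C5 by a double bond.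

Which atom meets which? C1, the end with the chlorine atom, meets O3, and N2, the end with the phenyl group, meets C5. At the saddle point the reacting atoms form a ring of five atoms.

Now look at the bonds already present. C1-N6 is drawn as a triple bond on the left and as a double bond on the right. O3-C5 drops to a single bond. N6-N2 is drawn as a single bond on both sides.

What is new in `Cl[C:1]1=[N:6][N:2](c2ccccc2)[C:5]2(CCC2)[O:3]1`? It has a five-membered ring made of C1, N6, N2, C5 and O3, and it carries no formal charges. C1 now bears O3 beside its chlorine atom, N2 bears C5 beside its phenyl group, and C5 is a spiro centre shared with the four-membered carbon ring.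

Gas phase, electronic energies, barriers from the separated molecules; the geometries come from B3LYP-D3(BJ)/def2-SVP.

This step's barrier is 3.5 kcal/mol at B3LYP-D3(BJ)/def2-SVP and 6.9 kcal/mol at B3LYP-D3(BJ)/def2-TZVP: it moves by +3.4 kcal/mol.

Eight of ten of the 39 steps of its class computed alike show a move between +2.4 kcal/mol and +4.7 kcal/mol, with a median of +2.9 kcal/mol: this step lies inside that span.

The barrier at B3LYP-D3(BJ)/def2-SVP with the class's median added came within 1.8 kcal/mol of the barrier at B3LYP-D3(BJ)/def2-TZVP in eight of ten or more of these steps: allow for as much on a next step of the class.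

For this step too the sum came within the allowance: 6.4 kcal/mol, 0.5 kcal/mol from its barrier at B3LYP-D3(BJ)/def2-TZVP; with nothing added the two barriers lie 3.4 kcal/mol apart; this step is itself among the 39 steps counted.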